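The bonds to be made and broken are read from the labelled reaction: `[CH2:1]=[S+:7][O-:5].CC(=O)c1ccc([C:4]#[CH:3])cc1>>CC(=O)c1ccc([C:4]2=[CH:3][O:5][S:7][CH2:1]2)cc1`. As drawn, from left to right, this step is a 1,3-dipolar cycloaddition of a sulfine (a thiocarbonyl oxide) to an alkyne. Two bonds form, C1-C4 and O5-C3, and no pair of bonded atoms comes apart in the drawing. The sulfine on the left is a chain of three heavy atoms: C1, a methylene end carrying two hydrogens, is double-bonded to S7, which bears the formal positive charge, and S7 is singly bonded to O5, which bears the formal negative charge. The alkyne on the left is terminal: C3 carries one hydrogen, and C4 is bonded to a benzene ring that has an acetyl group para to it. On the right stands one neutral molecule with a five-membered ring made of C1, C4, C3, O5 and S7. C1-S7 drops to a single bond. C4-C3, a triple bond on the left, is a double bond on the right. On the ring, C4 bears the acetylphenyl group, C3 and C1 bear hydrogens alone, and S7 and O5 bear no substituent. All energies are electronic energies in the gas phase; both levels are run on one set of geometries, from B3LYP-D3(BJ)/def2-SVP; by reaction energy is meant the difference between the separate, relaxed molecules of the two sides. At B3LYP/def2-SVP this step's reaction energy is -59.9 kcal/mol; at B3LYP-D3(BJ)/def2-SVP it is -66.1 kcal/mol: the reaction energy shifts by -6.2 kcal/mol. Among the 679 steps counted for this class, shifts run from -10.6 kcal/mol to -6.5 kcal/mol in eight cases of ten, with a median of -8.7 kcal/mol; this step, one of those counted, lies over that span. Given a further step of the class, its reaction energy at B3LYP/def2-SVP less 8.7 kcal/mol stands for the one at B3LYP-D3(BJ)/def2-SVP, usually to within 2.2 kcal/mol (how far the span above reaches from its median); the margin tells how well the one level can stand in for the other in this class, not how accurate either is. Applied to this step, the rule turns -59.9 kcal/mol into -68.6 kcal/mol (less 8.7 kcal/mol), against -66.1 kcal/mol at B3LYP-D3(BJ)/def2-SVP, 2.5 kcal/mol away, outside the margin.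

How often such an estimate holds was counted on some computed cases of the class; for further cases it may hold less often.

Oxidised sulfur needs a larger basis than def2-SVP. This step's reaction energy is better taken from ωB97M-V/def2-TZVP, which on the same geometries gives -51.8 kcal/mol.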